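`CC(=O)OC[C:5]1=[C:3](C(F)(F)F)[C@H:8]2CC[C@@H:4]1[C:6]2=[O:2]>>CC(=O)OC[C:5]1=[CH:4]CC[CH:8]=[C:3]1C(F)(F)F.[C-:6]#[O+:2]`

`COC(OC)[C:5]1=[C:3](C(F)(F)F)[C@@H:8]2CC[C@H:4]1[C:6]2=[O:2]>>COC(OC)[C:5]1=[CH:4]CC[CH:8]=[C:3]1C(F)(F)F.[C-:6]#[O+:2]`

As drawn, from left to right, either reaction is a cheletropic loss of carbon monoxide from a cyclic ketone to a diene.

The core of the molecule stays the same in the acetoxymethyl member and the dimethoxymethyl member: a six-membered carbon ring with a one-carbon carbonyl bridge across it. The bridge carbon C6 carries O2 and is bonded to the two bridgehead carbons, C4 and C8. On one side, two methylene groups link the bridgeheads. On the other side sits C3-C5, drawn as a double bond, and C3 carries a trifluoromethyl group in both molecules.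

Two bonds break, C8-C6 and C4-C6, and no pair of atoms that was apart becomes joined. In the same step, C8-C3 and C5-C4 each rise to a double bond, and C3-C5 drops to a single bond. C6-O2, drawn double in the ketone, is drawn triple in the carbon monoxide.

The one group that differs sits on C5. In the acetoxymethyl member it is a methylene carrying the acetate oxygen; in the dimethoxymethyl member it is a carbon carrying one hydrogen and two methoxy groups. C5 keeps its three neighbours, though both of its ring bonds change order as drawn. It stands next to C4, which gives up its bond to C6, and next to C3. Nothing inside the group changes as drawn.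

The products are carbon monoxide, identical for both members, and a cyclohexadiene with the trifluoromethyl group still on C3 and the varied group still on C5. C4 and C8 each end up as alkene carbons bearing one hydrogen.

Gaps of 1.0 kcal/mol or less are left uncalled; both levels use one set of geometries, optimised at B3LYP-D3(BJ)/def2-SVP; the two barriers have the same kind of zero: the reactant at its lowest located minimum; electronic energy and the gas phase apply to every barrier here.

For the acetoxymethyl member the barrier at B3LYP-D3(BJ)/def2-SVP is 34.8 kcal/mol, for the dimethoxymethyl member it is 34.5 kcal/mol, a gap of 0.3 kcal/mol: too close to call.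

At B3LYP-D3(BJ)/def2-TZVP one finds a barrier of 31.5 kcal/mol for the acetoxymethyl member and of 32.9 kcal/mol for the dimethoxymethyl member; the gap is 1.4 kcal/mol, and the lower barrier is the acetoxymethyl member's.

Between B3LYP-D3(BJ)/def2-SVP and B3LYP-D3(BJ)/def2-TZVP the two barriers move by -3.3 kcal/mol (the acetoxymethyl member) and -1.6 kcal/mol (the dimethoxymethyl member); taken as the dimethoxymethyl member's barrier less the acetoxymethyl member's, the gap is -0.3 kcal/mol at B3LYP-D3(BJ)/def2-SVP and +1.4 kcal/mol at B3LYP-D3(BJ)/def2-TZVP, a move of 1.7 kcal/mol.

With 320 pairs of 264 reactions of this class counted, the median size of a barrier's move is 3.4 kcal/mol, that of a gap's move 0.2 kcal/mol; 0.5 kcal/mol or less is the move of eight gaps in ten; among the 131 pairs with a called gap at B3LYP-D3(BJ)/def2-SVP the order is the same at B3LYP-D3(BJ)/def2-TZVP for 107, the other way round for none and too close to call for 24; the count takes in this pair too.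

Where a further pair of the class comes in, what the gap is at B3LYP-D3(BJ)/def2-SVP serves as the estimate at B3LYP-D3(BJ)/def2-TZVP, and eight of ten stay within 0.5 kcal/mol of that; the barriers themselves move at least twice as far: 3.4 kcal/mol in the median against 0.2 kcal/mol; what is counted is what the change of level does to a pair's gap, not the error of either level.

With 1.7 kcal/mol, the move of this pair's gap lies beyond the allowance of 0.5 kcal/mol; at B3LYP-D3(BJ)/def2-SVP the two are too close to call; at B3LYP-D3(BJ)/def2-TZVP the acetoxymethyl member has the lower barrier.

How often such an estimate holds was counted on some computed cases of the class; for further cases it may hold less often.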